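`CCC/C(C)=[C:9]1/[CH2:8][C:6](=O)[O:5]1>>CCCC(C)=[C:9]=[CH2:8].O=[C:6]=[O:5]`

`C/C(OC(C)C)=[C:9]1\[CH2:8][C:6](=O)[O:5]1>>CC(OC(C)C)=[C:9]=[CH2:8].O=[C:6]=[O:5]`

Taken from left to right as drawn, each of the two reactions is a loss of carbon dioxide from a 4-alkylidene beta-lactone to an allene.

A single group separates the two structures: where the propyl member carries a propyl group, the isopropoxy member carries an isopropoxy group. The left-hand side of each reaction holds one molecule, a four-membered lactone ring with an exocyclic carbon-carbon double bond, whose outer carbon bears a methyl group and the varied group. The ring runs from C9 through C8 and C6 to O5 and back to C9: C9 is the ring end of the exocyclic double bond, C8 a methylene carbon, C6 the carbonyl carbon and O5 the ring oxygen. The right-hand side holds two molecules, an allene and carbon dioxide. The same bonds change in both reactions. C8-C6 breaks and O5-C9 breaks, so the ring is gone. C8-C9 rises to a double bond, which makes C9 the central allene carbon and C8 its methylene end. C6-O5 rises to a double bond, which completes the carbon dioxide. The varied group stands on the outer alkene carbon, next to C9, on the left-hand side. On the right-hand side it stands on that same carbon, now the substituted end of the allene and still next to C9.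

The four numbers rest on the structures optimised in the gas phase; what is compared throughout is the electronic reaction energy at B3LYP-D3(BJ)/def2-SVP; either member's reaction energy is a difference between the separate, relaxed molecules of the two sides: right-hand side less left-hand side; lower means further towards the negative; at 1.0 kcal/mol or less apart, two reaction energies are too close to call. The propyl member has a reaction energy of 1.9 kcal/mol in the gas phase, the isopropoxy member one of -0.1 kcal/mol; the two differ by 2.0 kcal/mol, with the isopropoxy member the lower. Taken in a conductor-like polarizable continuum model of acetonitrile, the reaction energy is 3.9 kcal/mol in the propyl member's case and 1.6 kcal/mol in the isopropoxy member's; the isopropoxy member's reaction energy is the lower of the two, by 2.3 kcal/mol. The isopropoxy member's reaction energy less the propyl member's equals the energy of an exchange on paper, in which the isopropoxy member's reaction runs forwards and the propyl member's backwards. Putting the conductor-like model of acetonitrile in place of the gas phase shifts the propyl member's reaction energy by +2.0 kcal/mol and the isopropoxy member's by +1.7 kcal/mol; with its sign, the difference is -2.0 kcal/mol before and -2.3 kcal/mol after the change, 0.3 kcal/mol apart. Within the class (51 counted pairs from 44 reactions), a pair's difference changes by a median of 0.6 kcal/mol, against 1.4 kcal/mol for a reaction energy alone, both as sizes; in eight pairs out of ten the change is 1.2 kcal/mol or less; 29 pairs can be ranked in the gas phase, and in the conductor-like model of acetonitrile the ranking is unchanged in 22, reversed in none and lost, as too close, in 7; this pair was itself counted for the class. If a pair is a new one of this class, estimate the difference in the conductor-like model of acetonitrile by the one in the gas phase; eight times out of ten the two lie within 1.2 kcal/mol; the ranking is kept in 22 of 29 ranked pairs; a difference changes by 0.6 kcal/mol in the median, a reaction energy on its own shifts by 1.4 kcal/mol: at least twice as much; the accuracy of the continuum model is not what these counts test. The rule, applied to this pair, misses by 0.3 kcal/mol, within the 1.2 kcal/mol allowed; in the gas phase as in the conductor-like model of acetonitrile, the lower reaction energy belongs to the isopropoxy member.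

How often such an estimate holds was counted on some computed cases of the class; for further cases it may hold less often.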